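`Clc1ccccc1[C:7]#[N+:6][O-:1].C/[CH:3]=[CH:2]\C=O`

I start with a ring of five atoms: O1, N6, C7, C2 and C3. The whole change sits in that ring. Here is the step as I have it: `Clc1ccccc1[C:7]#[N+:6][O-:1].C/[CH:3]=[CH:2]\C=O>>C[C@@H:3]1[O:1][N:6]=[C:7](c2ccccc2Cl)[C@@H:2]1C=O`. The step drawn here, read from left to right, is a 1,3-dipolar cycloaddition of a nitrile oxide to an alkene. Partner A is `[O-:1][N+:6]#[C:7]c1ccccc1Cl`, which bears O1, N6 and C7, and partner B is `C/[CH:3]=[CH:2]\C=O`, which bears C2 and C3.

I read the drawing bond by bond. Two bonds form, C7-C2 and O1-C3. C2-C3 drops to a single bond. C7-N6 is drawn triple on the left and double on the right. On the left, N6 carries a formal plus charge and O1 a formal minus charge. Both are neutral in the product. Now the neighbours. C7 bears a benzene ring with a chlorine on the carbon next to the point of attachment. C2 bears the aldehyde group. C3 bears a methyl group.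

So the open questions are these. Do the two new bonds grow in step, or does one run ahead? Where between reactant and product does the transition state lie? Which partner gives electrons? How high is the climb, and where does the step end?

I go to the saddle point. The optimised structure has lengths of 2.26 Å for C7-C2 and 2.14 Å for O1-C3 at the transition state. For scale, the product has C7-C2 measuring 1.53 Å at the product end of the path and O1-C3 measuring 1.46 Å. The bond orders are of Wiberg's kind, in the IAO basis and the charges are IAO charges, at B3LYP-D3(BJ)/def2-SVP. I take the new bonds next, and I find C7-C2 with a bond order of 0.28 at the transition state and O1-C3 with a bond order of 0.29. C7-C2 stands at 29% of its change in bond order, and O1-C3 stands at 31% of its change in bond order. On the sequence, at the transition state, O1-C3 and C7-C2 are about equally far along. Looking past the saddle point, along the path O1-C3 and C7-C2 change together. Along the path the bonds change in one stage.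

The bonds already in place come next. I read C7-N6 with a bond order of 2.07 at the transition state, C2-C3 with a bond order of 1.49 and O1-N6 with a bond order of 1.38. Where does that leave the transition state? The two forming bonds have made 30% of their change in bond order on average, and the transition state is early.

Now the electrons. I set the two orbital pairings side by side: a gap of 4.9 eV from the HOMO of partner A to the LUMO of partner B at B3LYP-D3(BJ)/def2-SVP, against a gap of 5.1 eV from the HOMO of partner B to the LUMO of partner A at B3LYP-D3(BJ)/def2-SVP. I check the charge too. The calculation places a net charge of 0.01 e on partner A at the transition state and a net charge of -0.01 e on partner B at the transition state.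

Last comes the height. Unless the sentence names something else, read every energy as electronic energy at ωB97M-V/def2-TZVP on geometries from B3LYP-D3(BJ)/def2-SVP in the gas phase and every barrier as measured from the separated molecules. The calculation gives a barrier of 10.2 kcal/mol in electronic energy above the separated molecules at ωB97M-V/def2-TZVP//B3LYP-D3(BJ)/def2-SVP in the gas phase. The step then closes with a -46.5 kcal/mol reaction energy in electronic energy between the separate, relaxed molecules of the two sides at ωB97M-V/def2-TZVP//B3LYP-D3(BJ)/def2-SVP in the gas phase.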